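Two bonds have to form in `C[C:3]#[N+:6][S-:7].CS(=O)(=O)/[N:9]=[CH:5]/C>>CS(=O)(=O)[N:9]1[S:7][N:6]=[C:3](C)[C@H:5]1C`: C3-C5 joins the nitrile carbon to the imine carbon, and S7-N9 joins the sulfur to the imine nitrogen. No bond is drawn as breaking outright. C5-N9 drops to a single bond, and C3-N6, drawn triple on the left, stands double on the right. The product carries a five-membered ring. The methylsulfonyl group stands on N9 on both sides of the arrow.

As drawn, from left to right, this step is a 1,3-dipolar cycloaddition of a nitrile sulfide to an imine. This way round is one of two ways in which these two partners could add; calculation alone does not settle which way such partners take in an experiment.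

How high is the barrier of this step? The answer depends on two further questions: which kind of energy is meant, and from which starting point is the count made? What follows is electronic energy at ωB97M-V/def2-TZVP on geometries from B3LYP-D3(BJ)/def2-SVP in the gas phase, with each barrier counted from the separated molecules, wherever nothing else is named. On that convention the calculation places the saddle point at a barrier of 13.1 kcal/mol at ωB97M-V/def2-TZVP//B3LYP-D3(BJ)/def2-SVP in the gas phase, in electronic energy, above the separated molecules.

Now the kinds of energy, one at a time. With zero-point energy included, the step has a barrier of 14.3 kcal/mol at ωB97M-V/def2-TZVP//B3LYP-D3(BJ)/def2-SVP in the gas phase, in electronic energy with zero-point energy, above the separated molecules. Enthalpy gives a barrier of 13.6 kcal/mol at ωB97M-V/def2-TZVP//B3LYP-D3(BJ)/def2-SVP in the gas phase, in enthalpy, above the separated molecules. The harmonic treatment of free energy brings the saddle point to a barrier of 26.6 kcal/mol at ωB97M-V/def2-TZVP//B3LYP-D3(BJ)/def2-SVP in the gas phase, in free energy (harmonic, 1 atm), above the separated molecules.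

The treatment of low modes after Grimme gives each vibration an entropy between that of a harmonic oscillator and that of a free rotor, the softer the vibration the closer to the rotor, while zero-point energy and enthalpy stay harmonic. Treated in this way, the step has a barrier of 27.1 kcal/mol at ωB97M-V/def2-TZVP//B3LYP-D3(BJ)/def2-SVP in the gas phase, in free energy (low modes after Grimme, 1 atm), above the separated molecules.

The standard state comes next. The harmonic treatment then yields a barrier of 24.7 kcal/mol at ωB97M-V/def2-TZVP//B3LYP-D3(BJ)/def2-SVP in the gas phase, in free energy (harmonic, 1 M), above the separated molecules. Under the Grimme treatment the same change of standard state yields a barrier of 25.2 kcal/mol at ωB97M-V/def2-TZVP//B3LYP-D3(BJ)/def2-SVP in the gas phase, in free energy (low modes after Grimme, 1 M), above the separated molecules.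

From where is the barrier counted? The two partners offer two starting points, the separated molecules and the complex that they form. Counted from that complex, the climb comes out as a barrier of 24.4 kcal/mol at ωB97M-V/def2-TZVP//B3LYP-D3(BJ)/def2-SVP in the gas phase, in electronic energy, above the complex of the two partners. The same starting point, with free energy in the Grimme treatment, gives a barrier of 26.2 kcal/mol at ωB97M-V/def2-TZVP//B3LYP-D3(BJ)/def2-SVP in the gas phase, in free energy (low modes after Grimme, 1 M), above the complex of the two partners. At the smaller basis, counted from the complex of the two partners the barrier in electronic energy at B3LYP-D3(BJ)/def2-SVP in the gas phase is 14.3 kcal/mol higher than counted from the separated molecules. One caution: in a basis of this size each partner borrows the other's basis functions once the two are close, which lowers the complex and the transition state by a few kcal/mol against the separated molecules (basis-set superposition).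

Where does the step lead? The path has a -14.9 kcal/mol reaction energy at B3LYP-D3(BJ)/def2-SVP in the gas phase, in electronic energy, between the minima at the two ends of the path. The calculation also finds a -23.4 kcal/mol reaction energy at ωB97M-V/def2-TZVP//B3LYP-D3(BJ)/def2-SVP in the gas phase, in electronic energy, between the minima at the two ends of the path.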